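The question asks which bonds change in the step `C[C:6]1=[C:2](C)[CH2:1][S:3](=O)(=O)[CH2:5]1>>C[C:6]([C:2](C)=[CH2:1])=[CH2:5].O=[S:3]=O` and how high its barrier is.

The reactant `C[C:6]1=[C:2](C)[CH2:1][S:3](=O)(=O)[CH2:5]1` is a five-membered ring of one sulfur and four carbons. Sulfur S3 carries two doubly bonded oxygens, and its two ring neighbours are the methylene groups C1 and C5. Each of these methylene carbons has two hydrogens and one further ring neighbour: C1 is bonded to C2, and C5 is bonded to C6. C2 and C6 are joined to each other by the ring double bond, and each of them bears one methyl group. Reading away from sulfur along either side of the ring, one meets a methylene carbon and then a carbon with a methyl group, so the two sides carry the same groups in the same order.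

On the right of the arrow stand two molecules. The first is `[CH2:5]=[C:6](C)[C:2](=[CH2:1])C`, an open chain of four carbons in the order C1, C2, C6, C5, with a methyl group on each of the two inner carbons. The second is `O=[S:3]=O`, sulfur dioxide, in which S3 has both its oxygens and no carbon. Sulfur has no carbon neighbour on the right, so C1-S3 and C5-S3 break: two bonds break, and both of them are at sulfur. The carbon skeleton stays whole, and every hydrogen stays on its carbon. C1-C2 rises to a double bond, and C6-C5 rises to a double bond. C2-C6 drops to a single bond. The two methylene carbons are thus the ends of the new chain, and the ring is gone. The step as drawn has one saddle point between the ring and the two products, and the height of that saddle point is the barrier asked for.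

Each number in a solvent rests on single points at the gas-phase geometries, in electronic energy at B3LYP-D3(BJ)/def2-SVP, and is set against the gas phase; the barrier is counted from the minimum at the reactant end of the path; up to 0.5 kcal/mol counts as about the same. The calculation finds a barrier of 21.5 kcal/mol in the gas phase for this step. With the conductor-like model, acetonitrile raises the barrier by 1.7 kcal/mol; toluene raises it by 1.0 kcal/mol. With SMD, acetonitrile raises the barrier by 1.8 kcal/mol; toluene raises it by 1.1 kcal/mol. Which of the two continuum models is used, the conductor-like one or SMD, moves the barrier by no more than 0.5 kcal/mol for either solvent. The charges are IAO charges. As drawn, the labelled atoms are the sulfur S3, the methylene carbons C1 and C5, and the methyl-bearing carbons C2 and C6; at them C1-S3 and C5-S3 break, C1-C2 and C6-C5 rise to double bonds, and C2-C6 drops to a single bond. At the transition state the labelled atoms bear 0.60 e less charge, signs aside, than at the reactant end of the path. In every 100 steps computed alike whose labelled atoms bear over 0.10 e less charge, signs aside, at the transition state, acetonitrile in the conductor-like model lowers the barrier in 31, raises it in 33 and leaves it about the same in 36: this step belongs to the 33 with the higher barrier; in SMD acetonitrile raises this step's barrier. On the same geometries the more reliable ωB97M-V/def2-TZVP gives this step a gas-phase barrier of 35.2 kcal/mol.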